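`C[C:4](=[O:7])/[CH:3]=[C:6](/c1ccccc1)[CH3:9]`

In this enone, C4 carries the carbonyl oxygen O7 and a methyl group, and it is joined to the vinylic carbon C3. At the other end of the C6-C3 double bond, C6 bears a phenyl ring and the methyl carbon C9, and C9 holds the hydrogen H9. The reaction as drawn is `C[C:4](=[O:7])/[CH:3]=[C:6](/c1ccccc1)[CH3:9]>>C/[C:4]([OH:7])=[CH:3]/[C:6](c1ccccc1)=[CH2:9]`. H9-C9 breaks and H9-O7 forms in the same step. In the drawn product, C9-C6 and C3-C4 are double bonds, C6-C3 and C4-O7 are single bonds, and O7 is a hydroxyl oxygen on C4. The phenyl ring stays on C6, and the methyl group stays on C4.

As drawn, from left to right, this step is a [1,5] sigmatropic shift of hydrogen from a methyl group, cis to the carbonyl group, to the oxygen of an enone or enal, giving a dienol.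

From the structures alone, one would expect the transfer to run through a cyclic arrangement of H9, C9, C6, C3, C4 and O7. The forecaster reasoned that this arrangement would be geometrically comfortable at the migrating hydrogen. It reasoned that a strong carbon-hydrogen bond would have to be largely broken while the new oxygen-hydrogen bond was not yet compensating. The pi system would also have to reorganize throughout, and these demands should set the height of the barrier. The forecaster judged that the carbonyl would outweigh the conjugation gained in the dienol, so the step should be uphill. An uphill step should place the transition state past the midpoint, on the late side. The forecaster expected the two bond changes to run in concert. It pictured a single stage through one transition state.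

What follows is electronic energy at B3LYP-D3(BJ)/def2-SVP in the gas phase wherever nothing else is named, with each barrier counted from the minimum at the reactant end of the path. The bond orders are of Wiberg's kind, in the IAO basis.

Where does the transition state lie? The transition state lies at 43% of the stretch of the path in which the bonds change. The atom to follow there is H9, between C9 and O7. 43% into the stretch of the path in which the bonds change, the electronic energy at B3LYP-D3(BJ)/def2-SVP in the gas phase stands at 26.2 kcal/mol above the minimum at the reactant end of the path; H9-O7 is 1.24 Å long (bond order 0.42), H9-C9 is 1.39 Å long (0.43).

How do H9-C9 and H9-O7 compare at the transition state? H9-C9 and H9-O7 are about equally far along at the transition state. Taking each bond on its own, H9-O7 reaches half of its change at 42% of the stretch of the path in which the bonds change, and H9-C9 reaches half of its change at 40% of that stretch. Concerning the sequence of the two bond changes, the blind forecast that the two bonds would change together along the path is left without a verdict here. For the location of the saddle point, the blind forecast that the transition state would be late does not hold: the two forming and breaking bonds have made 53% of their change in bond order at the transition state, on average: by that measure (under 40% early, over 60% late) it is central; where it lies on the way, in per cent of the stretch, is another measure.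

How high is that saddle point? The calculation gives a 28.7 kcal/mol barrier in electronic energy above the minimum at the reactant end of the path at ωB97M-V/def2-TZVP//B3LYP-D3(BJ)/def2-SVP in the gas phase. On the path's own profile, the climb comes out as a 26.2 kcal/mol barrier in electronic energy above the minimum at the reactant end of the path at B3LYP-D3(BJ)/def2-SVP in the gas phase. The blind forecast of 38.0 kcal/mol for the barrier in electronic energy above the minimum at the reactant end of the path at B3LYP-D3(BJ)/def2-SVP in the gas phase lies 11.8 kcal/mol over the calculated value. The blind forecast that the path would run in one stage holds: the path has a single stage.

Beyond the saddle point, H9 remains the atom to follow. 98% into the stretch of the path in which the bonds change, the electronic energy at B3LYP-D3(BJ)/def2-SVP in the gas phase stands at 14.2 kcal/mol above the minimum at the reactant end of the path; H9-O7 is 0.98 Å long (bond order 0.77), H9-C9 is 1.90 Å long (0.07). At 98% of that stretch the path is not yet at its end: the energy there lies 3.6 kcal/mol above the minimum at the product end of the path. The whole step carries a reaction energy in electronic energy between the minima at the two ends of the path at B3LYP-D3(BJ)/def2-SVP in the gas phase that comes to 10.6 kcal/mol.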